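`CC[C:1]#[N+:2][N-:9]C.C1CC1[N:4]=[CH2:6]`

Notes to self on this one, starting with the substituents. In the left-hand partner C1 carries an ethyl group, N9 carries a methyl group, and N2 sits between them with no group of its own. The formal charges are plus on N2 and minus on N9. In the other partner N4 carries a cyclopropyl group, and C6 is a bare methylene end, double-bonded to N4.

The whole step as drawn: `CC[C:1]#[N+:2][N-:9]C.C1CC1[N:4]=[CH2:6]>>CC[C:1]1=[N:2][N:9](C)[CH2:6][N:4]1C1CC1`.

The step drawn here, read from left to right, is a 1,3-dipolar cycloaddition of a nitrile imine to an imine.

Reading the two sides against each other, C1 picks up N4 and N9 picks up C6, so two bonds form, C1-N4 and N9-C6, and no drawn bond breaks. C1-N2 is drawn triple on the left and double on the right, and N4-C6 drops to a single bond. N2 takes on no new partner. The product carries a five-membered ring holding three nitrogens and two carbons, and its side of the drawing shows no formal charges. The ethyl, methyl and cyclopropyl groups stay attached where they were.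

What the drawing leaves open is where the saddle point sits on the path, how high it stands, and whether the two new bonds keep pace with each other.

Conventions for these notes: what follows is electronic energy at B3LYP-D3(BJ)/def2-SVP in the gas phase wherever nothing else is named, with each barrier counted from the complex of the two partners. Also, bond orders are Wiberg bond orders in the IAO basis.

Where does the transition state lie? The transition state lies at 20% of the stretch of the path in which the bonds change.

The atoms to watch are C1 and N4 on one side, N9 and C6 on the other. 20% into the stretch of the path in which the bonds change, the electronic energy at B3LYP-D3(BJ)/def2-SVP in the gas phase stands at 7.7 kcal/mol above the complex of the two partners; C1-N4 is 2.13 Å long (bond order 0.26), N9-C6 is 2.46 Å long (0.19).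

How high is the climb from the complex? The calculation gives a barrier in electronic energy above the complex of the two partners at B3LYP-D3(BJ)/def2-SVP in the gas phase that comes to 7.7 kcal/mol, and beside it stands a barrier in electronic energy above the complex of the two partners at ωB97M-V/def2-TZVP//B3LYP-D3(BJ)/def2-SVP in the gas phase that comes to 8.6 kcal/mol.

How far have the bond changes come at that saddle point? Judged by how far the bond changes have come at the transition state, 21% on average (under 40% early, over 60% late), the transition state is early; the per cent of the stretch says where it lies on the way, which is another measure.

Do C1-N4 and N9-C6 change together or one after the other? Along the path N9-C6 lags behind C1-N4.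

Where does each of them reach the midpoint of its change? C1-N4 reaches half of its change at 31% of the stretch of the path in which the bonds change, and N9-C6 reaches half of its change at 50% of that stretch.

The path runs in two stages through a single transition state, with no minimum between them.

Now back to N9 and C6, with C1 and N4 beside them. 51% into the stretch of the path in which the bonds change, the electronic energy at B3LYP-D3(BJ)/def2-SVP in the gas phase stands at 14.0 kcal/mol below the complex of the two partners; C1-N4 is 1.47 Å long (bond order 0.95), N9-C6 is 2.10 Å long (0.52).

The point at 51% of that stretch is not the path's end: its energy stands 40.4 kcal/mol above the minimum at the product end of the path.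

The calculation arrives at a reaction energy in electronic energy between the minima at the two ends of the path at B3LYP-D3(BJ)/def2-SVP in the gas phase that comes to -54.4 kcal/mol.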